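Take the drawing alone: `CC(=O)OC[C:5]#[C:7][CH2:1][O:2][S:9]C(C)(C)C>>CC(=O)OC[C:5](=[C:7]=[CH2:1])[S@@:9](C(C)(C)C)=[O:2]`. On the left, C5 carries a methylene group with an acetate ester on it, and C5 is triply bonded to C7. C7 carries C1, a second methylene group. C1 holds O2, O2 holds S9, and S9 carries a tert-butyl group. On the right, S9 is bonded to C5, keeps O2 and keeps its tert-butyl group, and C1 ends an allene through C7. What must change? C5-S9 forms and C1-O2 breaks. C7-C1 rises to a double bond, O2-S9 rises to a double bond, and C5-C7 is drawn triple on the left and double on the right. The step drawn here, read from left to right, is a [2,3]-sigmatropic rearrangement of a propargylic sulfenate to an allenyl sulfoxide.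

What has to be known before any number is trusted? Where the geometry comes from, for one. The saddle point and the minima on both sides were optimised at B3LYP-D3(BJ)/def2-SVP, and at the saddle point the reacting atoms C5, C7, C1, O2 and S9 form a ring of five atoms. Every other level named below is a single point on those geometries. Here the level is B3LYP-D3(BJ)/def2-SVP in the gas phase, energies are told in electronic energy and a barrier is measured from the reactant at its lowest located minimum, save where something else is named.

How high is the saddle point, then? The calculation gives a 19.9 kcal/mol barrier at B3LYP-D3(BJ)/def2-SVP in the gas phase, in electronic energy, above the reactant at its lowest located minimum. And what separates the two ends of the step? Computed for them is a reaction energy of 1.8 kcal/mol at B3LYP-D3(BJ)/def2-SVP in the gas phase, in electronic energy, between the reactant and the product, each at its lowest located minimum.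

Is one level enough to trust these two values? What barrier does each further level give, and does the reaction energy keep its sign? Each level has to be asked in turn.

Begin with M06-2X/6-31G(d). The saddle point carries a 24.0 kcal/mol barrier at M06-2X/6-31G(d)//B3LYP-D3(BJ)/def2-SVP in the gas phase, in electronic energy, above the reactant at its lowest located minimum. The two ends are separated by a reaction energy of 4.2 kcal/mol at M06-2X/6-31G(d)//B3LYP-D3(BJ)/def2-SVP in the gas phase, in electronic energy, between the reactant and the product, each at its lowest located minimum. What is the shift against the geometry's own level? From B3LYP-D3(BJ)/def2-SVP to M06-2X/6-31G(d)//B3LYP-D3(BJ)/def2-SVP the barrier, counted from the reactant at its lowest located minimum, rises by 4.1 kcal/mol; both barriers are in electronic energy in the gas phase.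

Next comes M06-2X/6-311+G(d,p), which differs in its basis set. What does that change? The saddle point carries a 23.4 kcal/mol barrier at M06-2X/6-311+G(d,p)//B3LYP-D3(BJ)/def2-SVP in the gas phase, in electronic energy, above the reactant at its lowest located minimum. For the two ends the calculation has a reaction energy of 3.7 kcal/mol at M06-2X/6-311+G(d,p)//B3LYP-D3(BJ)/def2-SVP in the gas phase, in electronic energy, between the reactant and the product, each at its lowest located minimum. From B3LYP-D3(BJ)/def2-SVP to M06-2X/6-311+G(d,p)//B3LYP-D3(BJ)/def2-SVP the barrier, counted from the reactant at its lowest located minimum, rises by 3.5 kcal/mol; both barriers are in electronic energy in the gas phase.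

A sceptic then asks for another functional, PBE0-D3(BJ)/def2-SVP. Computed for the saddle point is an 18.7 kcal/mol barrier at PBE0-D3(BJ)/def2-SVP//B3LYP-D3(BJ)/def2-SVP in the gas phase, in electronic energy, above the reactant at its lowest located minimum. The two ends are separated by a reaction energy of 0.5 kcal/mol at PBE0-D3(BJ)/def2-SVP//B3LYP-D3(BJ)/def2-SVP in the gas phase, in electronic energy, between the reactant and the product, each at its lowest located minimum. From B3LYP-D3(BJ)/def2-SVP to PBE0-D3(BJ)/def2-SVP//B3LYP-D3(BJ)/def2-SVP the barrier, counted from the reactant at its lowest located minimum, falls by 1.2 kcal/mol; both barriers are in electronic energy in the gas phase.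

One level is left, ωB97X-D/def2-TZVP. The saddle point carries an 18.1 kcal/mol barrier at ωB97X-D/def2-TZVP//B3LYP-D3(BJ)/def2-SVP in the gas phase, in electronic energy, above the reactant at its lowest located minimum. And the sign in question? For the two ends the calculation has a reaction energy of -8.0 kcal/mol at ωB97X-D/def2-TZVP//B3LYP-D3(BJ)/def2-SVP in the gas phase, in electronic energy, between the reactant and the product, each at its lowest located minimum. From B3LYP-D3(BJ)/def2-SVP to ωB97X-D/def2-TZVP//B3LYP-D3(BJ)/def2-SVP the barrier, counted from the reactant at its lowest located minimum, falls by 1.8 kcal/mol; both barriers are in electronic energy in the gas phase.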